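Question: for the addition of `CC#[N+][O-]` to `COC1=CCCCC1=O`, giving `CO[C@]12ON=C(C)[C@H]1CCCC2=O`, describe how the bond changes are spread along the reaction path and how high the barrier is.

Answer. Start from the drawn structures, with labels `C[C:6]#[N+:9][O-:2].CO[C:1]1=[CH:5]CCCC1=O>>CO[C@@:1]12C(=O)CCC[C@@H:5]1[C:6](C)=[N:9][O:2]2`. In the first reactant C6 carries a methyl group and is triply bonded to N9, which bears the formal positive charge; O2, singly bonded to N9, bears the formal negative charge. In the second reactant, a six-membered ring, C1 and C5 share a double bond. C1 carries a methoxy group and is the ring neighbour of the carbonyl carbon. C5 carries one hydrogen, and its other ring neighbour is a methylene group. In the product C6 is joined to C5 and O2 to C1, so a new five-membered ring is fused to the six-membered one. Two bonds form, C6-C5 and O2-C1. C5-C1 drops to a single bond, and the triple bond between C6 and N9 is drawn as a double bond in the product. At the transition state the reacting atoms form a ring of five atoms.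

Three things are open. Where on the path does the transition state lie? Do the two new bonds change together or one after the other? How high is the barrier?

Two conventions are needed for the walk along the path: by bond order is meant the Wiberg bond order in the IAO basis, by charge the IAO charge; and energies are given in electronic energy at B3LYP-D3(BJ)/def2-SVP in the gas phase, unless something else is named, and a barrier is counted from the complex of the two partners.

The place to look at is the top of the energy profile. In the calculation, the transition state lies at 21% of the stretch of the path in which the bonds change. What matters in the molecule near there is the pair of distances between the ends of the two partners, the carbon end at C5 and the oxygen end at C1: at 24% of the stretch of the path in which the bonds change the electronic energy at B3LYP-D3(BJ)/def2-SVP in the gas phase is 11.4 kcal/mol above the complex of the two partners, with C6-C5 at 2.14 Å (bond order 0.35), O2-C1 at 2.55 Å (0.13).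

The height of the climb comes out as a barrier in electronic energy above the complex of the two partners at B3LYP-D3(BJ)/def2-SVP in the gas phase that comes to 11.6 kcal/mol. A single-point energy on the same geometries yields a barrier in electronic energy above the complex of the two partners at ωB97M-V/def2-TZVP//B3LYP-D3(BJ)/def2-SVP in the gas phase that comes to 15.0 kcal/mol.

Beyond the top, the thing to watch is the oxygen end, where O2 faces the carbon that holds the methoxy group, set against the carbon end. On the product side of the path, at 75% of the stretch of the path in which the bonds change the electronic energy at B3LYP-D3(BJ)/def2-SVP in the gas phase is 15.3 kcal/mol below the complex of the two partners, with C6-C5 at 1.55 Å (bond order 0.92), O2-C1 at 1.98 Å (0.50).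

That leaves the sequence of the two new bonds, and the computed bond orders settle it: along the path O2-C1 lags behind C6-C5.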